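Let us begin with the groups around the reacting atoms in `[C@@H]1(O)[C@@]2([C@H](CC1)C[C@@]1(c3ccc([c:5]c3C(O1)=O)OC[CH:9]=[CH2:1])CC2)C>>c12[c:5](c3c(cc1)[C@@]1(OC3=O)CC[C@@]3([C@H](CC[C@@H]3C1)O)C)[CH2:1][CH:9]CO2`. C5 is a carbon of the benzene ring and carries the radical as drawn. One neighbour of C5 bears the oxygen of the allyloxy group, and the other neighbour bears the carbonyl carbon of the lactone. C1 is the terminal methylene of the allyl group. C9 is the inner alkene carbon, bonded to the methylene next to that oxygen. C1-C5 forms, C1-C9 turns into a single bond, and the product carries its radical on C9.

The step is an attack of an aryl radical on an allyl group that closes a six-membered ring.

What would one expect from these structures? The forecaster reasoned that a very reactive aryl radical would form a strong bond here. The transition state should then be early, with a long forming bond. The forecaster thought the short tether would add a penalty to the barrier. It argued that reaching C1 would demand an awkward arrangement across the ring. The forecaster expected the tether to pull the two carbons slightly closer as well.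

Now we turn to the saddle point. The computed structure has a C1-C5 separation of 2.34 Å at the saddle point. The forecast of 2.31 Å for C1-C5 is 0.03 Å shorter than the calculated value. For the alkene bond, the computation returns C1-C9 measuring 1.32 Å at the reactant end of the path and a C1-C9 distance of 1.35 Å at the saddle point. In the product we find C1-C5 measuring 1.51 Å at the product end beside C1-C9 of length 1.48 Å at the product end of the path.

How high is the climb? A word on the energies: the measure is gas-phase electronic energy, from the minimum on the reactant side. A neural network potential named OrbMol v2 yielded the energies and structures. For this ring closure we get a 3.7 kcal/mol barrier. The blind guess of 8.5 kcal/mol for the barrier lies 4.8 kcal/mol over the calculated value. Where does the step finish? The two sides differ by a reaction energy that comes to -41.6 kcal/mol from start to end of the path. One initial conformer lies behind the barrier. The potential approximates ωB97M-V/def2-TZVPD.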